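What sits at the atoms that react? In `C[C:7](=[O:9])[C:1](C1OCCO1)=[C:4]=[O:5]`, C1 bears an acetyl group through C7 and a cyclic acetal through the acetal carbon, and C1 is double-bonded to C4, which is double-bonded to O5. C7 carries a methyl group and, by a double bond, O9. In `C1C[C:6](=[O:8])C1`, C6 is double-bonded to O8 and carries two methylene groups. The acetal is a five-membered ring with two oxygen atoms, and the ketone is a four-membered ring of carbon atoms.

What is drawn as happening between these two molecules? The step is drawn as `C[C:7](=[O:9])[C:1](C1OCCO1)=[C:4]=[O:5].C1C[C:6](=[O:8])C1>>C[C:7]1=[C:1](C2OCCO2)[C:4](=[O:5])[O:8][C:6]2(CCC2)[O:9]1`. The step drawn here, read from left to right, is a [4+2] cycloaddition of an alpha-oxoketene with a carbonyl compound to a 1,3-dioxin-4-one.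

What stands on the product side? Both reactants end up in the single molecule `C[C:7]1=[C:1](C2OCCO2)[C:4](=[O:5])[O:8][C:6]2(CCC2)[O:9]1`. It holds a new six-membered ring. The atoms of that ring run C7, C1, C4, O8, C6, O9 and back to C7.

Which bonds are new? Two bonds form: O9-C6 joins the acetyl oxygen to the ketone carbon, and C4-O8 joins the ketene carbon to the ketone oxygen.

Which bonds are gone? No pair of bonded atoms comes apart, but double bonds are lost. C6-O8 drops to a single bond, O9-C7 drops to a single bond, and C1-C4 drops to a single bond. C7-C1 rises to a double bond.

What sits at the reacting atoms on the product side? C6 bears O8 and O9 beside its two methylene groups, and it is the one atom shared by the new ring and the carbon ring of the former ketone. C4 bears O5 and O8, and C7 bears O9 and the methyl group.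

The comparison is of electronic energies in the gas phase; the geometries come from B3LYP-D3(BJ)/def2-SVP and stay the same at both levels; each reaction energy is taken between the separate, relaxed molecules of the two sides. For this step the calculation gives a reaction energy of -30.9 kcal/mol at B3LYP-D3(BJ)/def2-SVP and of -22.9 kcal/mol at B3LYP-D3(BJ)/def2-TZVP: a shift of +8.0 kcal/mol. For this class (473 counted steps), the median shift is +7.6 kcal/mol, with eight of ten between +6.4 kcal/mol and +9.2 kcal/mol; this step is among those counted and lies inside that span. On a further step of the class, add 7.6 kcal/mol to its reaction energy at B3LYP-D3(BJ)/def2-SVP to estimate the one at B3LYP-D3(BJ)/def2-TZVP, give or take 1.6 kcal/mol, that span's farthest reach from its median; it is the shift's spread that the margin measures: how near either level comes to the true value is another matter. For this step the rule yields -30.9 kcal/mol plus 7.6 kcal/mol, that is -23.3 kcal/mol, where B3LYP-D3(BJ)/def2-TZVP gives -22.9 kcal/mol; the two values lie 0.4 kcal/mol apart, inside the margin. With the geometries unchanged, a better level, ωB97M-V/def2-TZVP, gives this step a reaction energy of -29.8 kcal/mol.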